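Does this step have a first event at all, or do its bond making and its bond breaking run as one?

Here is the step, with the reacting atoms labelled: `CC(=O)C[N+:6]([B-:3](F)(F)[CH2:4][CH:9]=[CH2:8])=[CH2:7]>>CC(=O)C[N:6]([B:3](F)F)[CH2:7][CH2:8][CH:9]=[CH2:4]`. The step drawn here, read from left to right, is a transfer of the allyl group from boron to the imine carbon within the adduct of an allylborane with an imine, over a ring of six, giving an aminoborane.

Let us read the left side. N6 carries a formal positive charge and a double bond to C7. Its neighbour B3 carries a formal negative charge, two fluorines and a three-carbon chain, C4, C9 and C8, with the double bond between C9 and C8. A side chain with a ketone group also stands on N6, and none of its bonds changes as drawn.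

Now the right side. C8-C7 forms and C4-B3 breaks. C9-C4 rises to a double bond, while C8-C9 and N6-C7 each drop to a single bond. The formal charges on N6 and B3 are gone, and B3 is left with three neighbours: the two fluorines and N6. Follow the atoms round and B3, N6, C7, C8, C9 and C4 close a ring of six, which has the shape of a boat at the transition state.

How long are the two bonds that matter at that point? The optimised structure has C8-C7 at 2.13 Å and C4-B3 at 1.89 Å at the transition state. The yardsticks are a C4-B3 distance of 1.63 Å at the reactant end of the path and a C8-C7 distance of 1.54 Å at the product end of the path.

How far has each bond come? For that we turn to bond orders, and the charges are IAO charges and the bond orders are of Wiberg's kind, in the IAO basis, at B3LYP-D3(BJ)/def2-SVP. In the calculation, C8-C7 has covered 43% of the way to its product bond order at the transition state, and C4-B3 has covered 38% of the way to its product bond order. Where does that put the saddle point on the path? Here the two forming and breaking bonds have made 40% of their change in bond order on average, and this is a central transition state.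

What about the other bonds of the ring? The saddle point has C9-C4 with a bond order of 1.36 at the transition state and C8-C9 with a bond order of 1.47. On the nitrogen side of the ring we read N6-C7 with a bond order of 1.39 and B3-N6 with a bond order of 0.89.

Back to our opening question. Along the path C8-C7 and C4-B3 change together, and the path runs in one stage. The step carries a synchronicity of 0.94 at the transition state.

Only now do we ask about energy, and energies are given in electronic energy at ωB97M-V/def2-TZVP//B3LYP-D3(BJ)/def2-SVP in the gas phase and a barrier is counted from the minimum at the reactant end of the path, unless something else is named. How high is the climb? This step faces a barrier of 13.1 kcal/mol in electronic energy above the minimum at the reactant end of the path at ωB97M-V/def2-TZVP//B3LYP-D3(BJ)/def2-SVP in the gas phase.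

What happens once a continuum surrounds the molecule? The barrier, counted from the reactant at its lowest located minimum, rises by 2.1 kcal/mol on the way from the gas phase into the SMD (solvation model based on density) continuum model of acetonitrile, at B3LYP-D3(BJ)/def2-SVP, in electronic energy.

Where does the step end? Back in the gas phase, the calculation arrives at a reaction energy of -28.0 kcal/mol in electronic energy between the minima at the two ends of the path at ωB97M-V/def2-TZVP//B3LYP-D3(BJ)/def2-SVP in the gas phase.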